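I start with the groups on the reacting atoms. In `F/[CH:1]=[CH:3]/[CH:9]=[CH2:4]` fluorine sits on C1, next to C3, and C4 at the other end is a methylene end. In `COc1ccccc1[CH:2]=[O:7]` C2 is the aldehyde carbon, double-bonded to O7. C2 carries an aromatic ring, and a methoxy group stands on the ring atom next to the one bearing C2.

Now I write the whole step as drawn: `F/[CH:1]=[CH:3]/[CH:9]=[CH2:4].COc1ccccc1[CH:2]=[O:7]>>COc1ccccc1[C@@H:2]1[C@@H:1](F)[CH:3]=[CH:9][CH2:4][O:7]1`

Two bonds form: C1-C2 and C4-O7. I check the rest. C2-O7 drops to a single bond. C1-C3 drops to a single bond, and so does C9-C4. C3-C9 rises to a double bond. The product has a six-membered ring with one oxygen in it, and C1 still carries the fluorine.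

The step drawn here, read from left to right, is a hetero-Diels-Alder reaction of a diene with a heterodienophile.

At the saddle point the reacting atoms form a ring of six atoms, and the shape is exo. I fix the geometry next. The saddle point and the minima on both sides were optimised at B3LYP-D3(BJ)/def2-SVP. Every other level here is a single point on those geometries.

Two questions are open. How high is the barrier at each level? And how far does each level stand from the geometry's own level?

Unless something else is named, an energy here is an electronic energy at B3LYP-D3(BJ)/def2-SVP in the gas phase and a barrier is counted from the separated molecules.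

I take the barriers now, beginning with the geometry's own level, where the calculation gives a 22.6 kcal/mol barrier at B3LYP-D3(BJ)/def2-SVP in the gas phase, in electronic energy, above the separated molecules. I change the basis set and keep everything else, and I get a 22.3 kcal/mol barrier at B3LYP-D3(BJ)/6-31G(d)//B3LYP-D3(BJ)/def2-SVP in the gas phase, in electronic energy, above the separated molecules. A second functional on the original basis set brings a 20.9 kcal/mol barrier at PBE0-D3(BJ)/def2-SVP//B3LYP-D3(BJ)/def2-SVP in the gas phase, in electronic energy, above the separated molecules. A third functional, on a basis set of its own, yields a 26.8 kcal/mol barrier at M06-2X/6-311+G(d,p)//B3LYP-D3(BJ)/def2-SVP in the gas phase, in electronic energy, above the separated molecules. The fourth functional, again on a basis set of its own, yields a 31.0 kcal/mol barrier at ωB97X-D/def2-TZVP//B3LYP-D3(BJ)/def2-SVP in the gas phase, in electronic energy, above the separated molecules.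

Now the reaction energies, level by level in the same order. I begin with a -21.2 kcal/mol reaction energy at B3LYP-D3(BJ)/def2-SVP in the gas phase, in electronic energy, between the separate, relaxed molecules of the two sides. The change of basis set brings a -21.1 kcal/mol reaction energy at B3LYP-D3(BJ)/6-31G(d)//B3LYP-D3(BJ)/def2-SVP in the gas phase, in electronic energy, between the separate, relaxed molecules of the two sides. The second functional brings a -29.2 kcal/mol reaction energy at PBE0-D3(BJ)/def2-SVP//B3LYP-D3(BJ)/def2-SVP in the gas phase, in electronic energy, between the separate, relaxed molecules of the two sides. For the third I write down a -24.9 kcal/mol reaction energy at M06-2X/6-311+G(d,p)//B3LYP-D3(BJ)/def2-SVP in the gas phase, in electronic energy, between the separate, relaxed molecules of the two sides. For the fourth I write down a -21.0 kcal/mol reaction energy at ωB97X-D/def2-TZVP//B3LYP-D3(BJ)/def2-SVP in the gas phase, in electronic energy, between the separate, relaxed molecules of the two sides.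

That leaves the second question, the shifts in the barrier. I go through the levels once more, starting with the change of basis set.

Set against B3LYP-D3(BJ)/def2-SVP, B3LYP-D3(BJ)/6-31G(d)//B3LYP-D3(BJ)/def2-SVP moves the barrier, counted from the separated molecules, by 0.3 kcal/mol: the two values count as about the same; both barriers are in electronic energy in the gas phase.

I move on to the second functional.

Set against B3LYP-D3(BJ)/def2-SVP, PBE0-D3(BJ)/def2-SVP//B3LYP-D3(BJ)/def2-SVP lowers the barrier, counted from the separated molecules, by 1.7 kcal/mol; both barriers are in electronic energy in the gas phase.

The third functional comes next.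

Set against B3LYP-D3(BJ)/def2-SVP, M06-2X/6-311+G(d,p)//B3LYP-D3(BJ)/def2-SVP raises the barrier, counted from the separated molecules, by 4.2 kcal/mol; both barriers are in electronic energy in the gas phase.

One level remains.

Set against B3LYP-D3(BJ)/def2-SVP, ωB97X-D/def2-TZVP//B3LYP-D3(BJ)/def2-SVP raises the barrier, counted from the separated molecules, by 8.4 kcal/mol; both barriers are in electronic energy in the gas phase.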